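`C=[C:1]1[CH2:3][C:4]1(OO)[CH:6](C)C`

Look at what sits on the ring as drawn. C4 carries a hydroperoxy group and an isopropyl group, the latter bound through C6. Next to C4 stand two ring atoms: the methylene carbon C3 and C1, which bears the exocyclic methylene group. The reaction you have to follow is `C=[C:1]1[CH2:3][C:4]1(OO)[CH:6](C)C>>C=[C:1]([C:4](OO)=[CH2:3])[CH:6](C)C`. What must change? The three-membered ring made of C1, C3 and C4 opens as C1-C3 breaks. C6-C4 breaks, C6-C1 forms as a new bond, and C4-C3 rises to a double bond. So the isopropyl group ends up on C1, and the hydroperoxy group stays on C4.

What would you expect from the structures alone? The forecaster reasoned that the ring bond C1-C3 would give way first. It pictured the isopropyl group then sliding from C4 across to C1 with no separate minimum. The forecaster assumed that C6-C4 and C6-C1 would change together through a bridged arrangement. The forecaster expected a path in two stages through one transition state. That transition state should be central, since C1-C3 would have to stretch well before the shift could start. The barrier would come mainly from breaking a ring carbon-carbon bond without full radical stabilisation. The forecaster thought the shift and the hydroperoxy group should lower it somewhat.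

Now to the calculation. The level is B3LYP-D3(BJ)/def2-SVP in the gas phase and the energies are given in electronic energy, unless something else is named; a barrier is counted from the minimum at the reactant end of the path. The bond orders are of Wiberg's kind, in the IAO basis.

Keep your eye on C6 and on C1-C3 as you go along the path. 1% into the stretch of the path in which the bonds change, the electronic energy at B3LYP-D3(BJ)/def2-SVP in the gas phase stands at 30.2 kcal/mol above the minimum at the reactant end of the path; C6-C1 is 2.42 Å long (bond order 0.01), C6-C4 is 1.54 Å long (0.93), C1-C3 is 1.81 Å long (0.88).

Where does the transition state lie? The transition state lies at 55% of the stretch of the path in which the bonds change. The blind forecast that the transition state would be central holds: the three forming and breaking bonds have made 48% of their change in bond order at the transition state, on average: by that measure (under 40% early, over 60% late) it is central; where it lies on the way, in per cent of the stretch, is another measure.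

Do the bonds change together or one after the other? Along the path C1-C3 changes before C6-C1, and along the path C6-C4 lags behind C1-C3. On the two bonds at C6, the blind forecast that the two bonds would change together along the path is one that the numbers lean against: at the later point given below they put the breaking of C6-C4 ahead of the forming of C6-C1, though not by enough on every measure for a firm call.

How many stages does the path run in? The forecast that the path would run in two stages does not hold: the path runs in one stage.

How high is the climb? The calculation gives a barrier in electronic energy above the minimum at the reactant end of the path at ωB97M-V/def2-TZVP//B3LYP-D3(BJ)/def2-SVP in the gas phase that comes to 90.1 kcal/mol. Beside it stands a barrier in electronic energy above the minimum at the reactant end of the path at B3LYP-D3(BJ)/def2-SVP in the gas phase that comes to 85.8 kcal/mol. The blind forecast of 38.0 kcal/mol for the barrier in electronic energy above the minimum at the reactant end of the path at B3LYP-D3(BJ)/def2-SVP in the gas phase came out 47.8 kcal/mol too low.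

Now return to C6 and to C1-C3. 76% into the stretch of the path in which the bonds change, the electronic energy at B3LYP-D3(BJ)/def2-SVP in the gas phase stands at 65.1 kcal/mol above the minimum at the reactant end of the path; C6-C1 is 2.02 Å long (bond order 0.63), C6-C4 is 2.09 Å long (0.16), C1-C3 is 2.44 Å long (0.08). The point at 76% of that stretch is not the path's end: its energy stands 83.8 kcal/mol above the minimum at the product end of the path. Overall the step has a reaction energy in electronic energy between the minima at the two ends of the path at B3LYP-D3(BJ)/def2-SVP in the gas phase that comes to -18.7 kcal/mol.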